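On seeing `O=[C:7]=[CH:5]c1cccs1.C(c1cccs1)=[C:4]=[O:1]>>O=[C:7]1[C@H:5](c2cccs2)/[C:4](=C\c2cccs2)[O:1]1`, the forecaster thought first that the two ketene molecules would join and close a four-membered lactone ring. The step drawn here, read from left to right, is a [2+2] cycloaddition of two ketenes to a 4-alkylidene beta-lactone (the diketene type). Partner A is `O=C=Cc1cccs1`, which bears C5 and C7, and partner B is `O=C=Cc1cccs1`, which bears O1 and C4.

Read the drawing atom by atom. In partner A the thienyl ring is attached to C5, C5 is double-bonded to C7, and C7 also holds a doubly bonded oxygen. In partner B the thienyl ring is attached to the end carbon, that carbon is double-bonded to C4, and C4 is double-bonded to O1. On the right of the arrow the ring runs C7, C5, C4, O1. C5-C4 and C7-O1 are the two new bonds. C5-C7 drops to a single bond, and C4-O1 drops to a single bond. C7 keeps its outer oxygen as a carbonyl group, and C4 keeps a double bond to the carbon that bears the second thienyl ring.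

The forecaster reasoned that C5 would be the electron-rich end of its cumulated system. It reasoned that C5 would attack C4, the electrophilic centre of the other ketene. The forecaster expected O1 to swing over to C7 in the same event and close the ring. It argued that the carbon-carbon bond should run ahead, because the oxygen would stay a weak nucleophile until charge reached it through that first bond. So the forecaster expected C5-C4 to be fairly short and C7-O1 to be still long. The forecaster concluded that one bond far along and one scarcely begun would make for a central transition state.

On the height of the climb, the forecaster reasoned that conjugation of the thienyl ring on C5 would calm the starting ketene and push the barrier up somewhat. It argued that the aryl groups would also ease a polarised transition state and bring the barrier back down. The forecaster assumed that two ketenes of this sort would combine under mild conditions, and it judged that the barrier should stay within reach of such conditions.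

Now the calculation, beginning with the carbon-carbon contact. The optimised structure has C5-C4 measuring 1.87 Å at the transition state. The forecast of 2.10 Å for C5-C4 came out 0.23 Å too long. The path ends with C5-C4 measuring 1.51 Å at the product end of the path.

The other new bond joins O1 to C7. In that same structure the calculation has C7-O1 measuring 2.29 Å at the transition state. For this second distance, the forecast of 2.60 Å for C7-O1 came out 0.31 Å too long. The ring then closes with C7-O1 measuring 1.39 Å at the product end of the path.

Distance alone leaves open how much bonding is there, and a chemist wants that too. The charges are IAO charges and the bond orders are of Wiberg's kind, in the IAO basis, at B3LYP-D3(BJ)/def2-SVP. The two new bonds show a C5-C4 bond order of 0.50 at the transition state and a C7-O1 bond order of 0.14. The two old double bonds stand at a C5-C7 bond order of 1.25 and a C4-O1 bond order of 1.58. Set against the whole journey, C5-C4 stands at 51% of its change in bond order, and C7-O1 stands at 14% of its change in bond order. The two forming bonds have made 33% of their change in bond order on average. On the look of the structure as a whole, the blind forecast that the transition state would be central does not hold: this is an early transition state.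

What does the motion across the top look like? The path runs in one stage, with a single imaginary frequency of 456i cm-1. Within that mode, C5-C4 makes up 59% of the stretching of the two forming bonds in the imaginary mode, and C7-O1 makes up 41% of the stretching of the two forming bonds in the imaginary mode.

Next, the electrons. Which way does charge travel between the two molecules? Partner A has given up 0.39 e of charge at the transition state, and partner B has taken up 0.39 e of charge at the transition state. And the frontier orbitals of the two molecules? The gap from the HOMO of partner A to the LUMO of partner B at B3LYP-D3(BJ)/def2-SVP, 4.1 eV, and the gap from the HOMO of partner B to the LUMO of partner A at B3LYP-D3(BJ)/def2-SVP, 4.1 eV, are about the same.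

That leaves the cost of the climb, which a synthetic chemist reads before anything else. The level is ωB97M-V/def2-TZVP//B3LYP-D3(BJ)/def2-SVP in the gas phase and the energies are given in electronic energy, unless something else is named; a barrier is counted from the separated molecules. Bending the two molecules out of their relaxed shapes has to be paid for. The first item on the bill is 12.1 kcal/mol of electronic energy to distort partner A into its transition-state shape at B3LYP-D3(BJ)/def2-SVP in the gas phase. The second is 22.8 kcal/mol of electronic energy to distort partner B into its transition-state shape at B3LYP-D3(BJ)/def2-SVP in the gas phase. Against these two stands an electronic interaction energy of -18.8 kcal/mol between the two distorted partners at the transition state at B3LYP-D3(BJ)/def2-SVP in the gas phase. The 12.1 kcal/mol of electronic energy to distort partner A, the 22.8 kcal/mol of electronic energy to distort partner B and the electronic interaction energy of -18.8 kcal/mol between them add up to the barrier of 16.1 kcal/mol in electronic energy above the separated molecules at B3LYP-D3(BJ)/def2-SVP in the gas phase. Over the whole step the calculation has a reaction energy in electronic energy between the separate, relaxed molecules of the two sides at ωB97M-V/def2-TZVP//B3LYP-D3(BJ)/def2-SVP in the gas phase that comes to -31.4 kcal/mol. The figure for the climb itself is a barrier in electronic energy above the separated molecules at ωB97M-V/def2-TZVP//B3LYP-D3(BJ)/def2-SVP in the gas phase that comes to 17.6 kcal/mol. The blind forecast of 22.0 kcal/mol for the barrier in electronic energy above the separated molecules at ωB97M-V/def2-TZVP//B3LYP-D3(BJ)/def2-SVP in the gas phase came out 4.4 kcal/mol too high.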